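How can one and the same step have several different barriers quoted for it?

Good question, and the answer begins with the drawing, so let us read that together: `O=[C:8]1[CH:4]=[CH:2][C@:6]1(F)C(F)F>>O=[C:8]=[CH:4]/[CH:2]=[C:6](/F)C(F)F`. On the left, the ring has four atoms. C8 carries the carbonyl oxygen, C6 carries a fluorine atom and a difluoromethyl group, and C4 and C2 carry one hydrogen each. Across the arrow, C8-C6 breaks, so the ring is gone. C8-C4 rises to a double bond, C2-C6 rises to a double bond, and C4-C2 drops to a single bond. On the right, C8, C4, C2 and C6 form an open chain, with the oxygen at one end and, at the other, C6 still holding its fluorine atom and its difluoromethyl group. The step drawn here, read from left to right, is an electrocyclic ring opening of a cyclobutenone to a vinylketene.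

Now to your question. A barrier is the height of one saddle point, and that height needs a zero, a level of theory and a medium before it becomes a number. Three things are therefore open. From which point on the reactant side is the climb counted? What do other levels give on the same geometries? And what do continuum models of a solvent do to it?

Let us fix a convention before any energy appears: unless something else is named, an energy here is an electronic energy at ωB97M-V/def2-TZVP on geometries from B3LYP-D3(BJ)/def2-SVP in the gas phase, and a barrier is counted from the reactant at its lowest located minimum. The calculation gives this step a barrier of 27.2 kcal/mol in electronic energy above the reactant at its lowest located minimum at ωB97M-V/def2-TZVP//B3LYP-D3(BJ)/def2-SVP in the gas phase.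

Take the starting point next. The path traced down from the saddle point ends in a minimum on the reactant side, and that end of the path is a starting point of its own. The same saddle point then has a barrier of 25.4 kcal/mol in electronic energy above the minimum at the reactant end of the path at ωB97M-V/def2-TZVP//B3LYP-D3(BJ)/def2-SVP in the gas phase.

Now keep the geometries and change the level. On the geometries optimised at B3LYP-D3(BJ)/def2-SVP, the saddle point's and those of the minima on both sides, the barrier in electronic energy above the reactant at its lowest located minimum in the gas phase comes to 23.1 kcal/mol at B3LYP-D3(BJ)/def2-SVP, 26.4 kcal/mol at M06-2X/def2-TZVP, 28.4 kcal/mol at ωB97X-D/6-311+G(d,p), 28.5 kcal/mol at ωB97X-D/def2-SVP and 27.2 kcal/mol at ωB97M-V/def2-TZVP. Each of these can be set against the level of the geometries themselves. Going from B3LYP-D3(BJ)/def2-SVP to M06-2X/def2-TZVP//B3LYP-D3(BJ)/def2-SVP, in electronic energy in the gas phase, raises the barrier, counted from the reactant at its lowest located minimum, by 3.3 kcal/mol. In the same comparison, going from B3LYP-D3(BJ)/def2-SVP to ωB97X-D/6-311+G(d,p)//B3LYP-D3(BJ)/def2-SVP, in electronic energy in the gas phase, raises the barrier, counted from the reactant at its lowest located minimum, by 5.3 kcal/mol, and going from B3LYP-D3(BJ)/def2-SVP to ωB97X-D/def2-SVP//B3LYP-D3(BJ)/def2-SVP, in electronic energy in the gas phase, raises the barrier, counted from the reactant at its lowest located minimum, by 5.3 kcal/mol.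

One more comparison remains. Going from the gas phase to a conductor-like polarizable continuum model of acetonitrile at B3LYP-D3(BJ)/def2-SVP, in electronic energy, moves the barrier, counted from the reactant at its lowest located minimum, by 0.6 kcal/mol, which counts as about the same, and going from the gas phase to the SMD (solvation model based on density) continuum model of acetonitrile at B3LYP-D3(BJ)/def2-SVP, in electronic energy, moves the barrier, counted from the reactant at its lowest located minimum, by 0.9 kcal/mol, which counts as about the same. Then comes toluene: going from the gas phase to a conductor-like polarizable continuum model of toluene at B3LYP-D3(BJ)/def2-SVP, in electronic energy, moves the barrier, counted from the reactant at its lowest located minimum, by 0.4 kcal/mol, which counts as about the same, and going from the gas phase to the SMD (solvation model based on density) continuum model of toluene at B3LYP-D3(BJ)/def2-SVP, in electronic energy, moves the barrier, counted from the reactant at its lowest located minimum, by 0.8 kcal/mol, which counts as about the same.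

Where does the step lead? It ends at the vinylketene `O=C=C/C=C(/F)C(F)F`. The opening has a -6.0 kcal/mol reaction energy in electronic energy between the minima at the two ends of the path at B3LYP-D3(BJ)/def2-SVP in the gas phase. The same path has a -1.5 kcal/mol reaction energy in electronic energy between the minima at the two ends of the path at ωB97M-V/def2-TZVP//B3LYP-D3(BJ)/def2-SVP in the gas phase.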